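`O=[C:6]=[CH:8]F.FC[CH:4]=[O:7]>>O=[C:6]1[C@H:8](F)[C@H:4](CF)[O:7]1`

`O=[C:6]=[CH:8]Cl.FC[CH:4]=[O:7]>>O=[C:6]1[C@@H:8](Cl)[C@@H:4](CF)[O:7]1`

Each of the two reactions drawn here, read from left to right, is a [2+2] cycloaddition of a ketene with a carbonyl compound to a beta-lactone.

Same in the fluoro member and the chloro member: the aldehyde partner, fluoroacetaldehyde, with C4 and O7 as its carbonyl pair and a fluoromethyl group on C4. The other molecule is a ketene: C6 is the central carbon, double-bonded to its own oxygen and to C8, and C8 carries one hydrogen and a halogen. Two new bonds form in each reaction, C8-C4 and C6-O7. C8-C6 drops to a single bond, and C4-O7 drops to a single bond; neither breaks. The one change is the halogen on C8: fluorine in the fluoro member, chlorine in the chloro member. That group sits directly on a reacting atom, one end of the new C8-C4 bond. Each product is a four-membered ring of three carbons and one oxygen. In the products, the halogen stays on C8 and the fluoromethyl group on C4, and these are neighbouring ring atoms.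

Both members' barriers are counted from the separated molecules; all barriers here are electronic energies in the gas phase; at 1.0 kcal/mol or less a gap counts as too close to call; the geometries come from B3LYP-D3(BJ)/def2-SVP for both levels.

At B3LYP-D3(BJ)/def2-SVP, the fluoro member has a barrier of 8.7 kcal/mol and the chloro member one of 13.9 kcal/mol: the fluoro member has the lower barrier, by 5.2 kcal/mol.

At B3LYP-D3(BJ)/def2-TZVP one finds a barrier of 11.4 kcal/mol for the fluoro member and of 16.8 kcal/mol for the chloro member: the fluoro member has the lower barrier, by 5.4 kcal/mol.

The fluoro member's barrier moves by +2.7 kcal/mol from B3LYP-D3(BJ)/def2-SVP to B3LYP-D3(BJ)/def2-TZVP, the chloro member's by +2.9 kcal/mol; taken as the chloro member's barrier less the fluoro member's, the gap is +5.2 kcal/mol at B3LYP-D3(BJ)/def2-SVP and +5.4 kcal/mol at B3LYP-D3(BJ)/def2-TZVP, a move of 0.2 kcal/mol.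

With 461 pairs of 357 reactions of this class counted, 2.8 kcal/mol is the median size of a barrier's move and 0.4 kcal/mol that of a gap's; eight of ten gaps move by 0.8 kcal/mol or less; among the 338 pairs with a called gap at B3LYP-D3(BJ)/def2-SVP the order is the same at B3LYP-D3(BJ)/def2-TZVP for 323, the other way round for none and too close to call for 15; this pair is one of those counted.

Should a further pair of this class come up, what the gap is at B3LYP-D3(BJ)/def2-SVP serves as the estimate at B3LYP-D3(BJ)/def2-TZVP, and eight of ten stay within 0.8 kcal/mol of that; a single barrier is another matter: its median move, 2.8 kcal/mol, is at least twice the gap's, 0.4 kcal/mol; these numbers are on the change of level alone, not on how true either level is.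

Here the gap moves by 0.2 kcal/mol, which is within the allowance of 0.8 kcal/mol; the pair's order holds: the fluoro member has the lower barrier at B3LYP-D3(BJ)/def2-SVP and at B3LYP-D3(BJ)/def2-TZVP.

How often such an estimate holds was counted on some computed cases of the class; for further cases it may hold less often.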